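`COC(=O)C(C)(C)[c:3]1[n:2][s:9][c:6](=O)[o:1]1>>COC(=O)C(C)(C)[C:3]#[N+:2][S-:9].O=[C:6]=[O:1]`

`CCC(=O)C(C)(C)[c:3]1[n:2][s:9][c:6](=O)[o:1]1>>CCC(=O)C(C)(C)[C:3]#[N+:2][S-:9].O=[C:6]=[O:1]`

Taken from left to right as drawn, the one reaction is a loss of carbon dioxide from a 1,3,4-oxathiazol-2-one to a nitrile sulfide and so is the other.

The methoxycarbonyl member has a methoxy group on its side-chain carbonyl carbon where the propanoyl member has an ethyl group, and that is the one difference between the two. On the left-hand side of each reaction stands a single molecule with a five-membered ring. Going round that ring, the atoms are C3, N2, S9, C6 and O1, and C6 also carries a carbonyl oxygen. The right-hand side holds two molecules. One is carbon dioxide, built from C6, O1 and that carbonyl oxygen. The other is an open chain ending in C3, N2 and S9, with a positive charge on N2 and a negative charge on S9. In both reactions C3-O1 is lost and S9-C6 is lost. C6-O1 rises to a double bond, and C3-N2 rises to a triple bond. No bond on the right joins two atoms that were unjoined on the left. The changed group is on no atom whose bonds change, and on no neighbour of one: a carbon bearing two methyl groups stands between it and C3. It keeps that place on the right-hand side, in the open chain.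

Neither kind of energy has structures of its own: structures and harmonic frequencies are those of B3LYP-D3(BJ)/def2-SVP; for both members the reaction energy is taken between the separate, relaxed molecules of the two sides, right-hand side less left-hand side; the level B3LYP-D3(BJ)/def2-SVP and the gas phase are common to the four reaction energies; a difference of 1.0 kcal/mol or less is too close to call; above that, the lower reaction energy is the more negative or less positive one; in the free energies the temperature is 298.15 K and each molecule is an ideal gas at 1 atm; both reactions split one molecule into two; the entropy gained with the new free motion enters only the free energy, with a minus sign.

In electronic energy, 17.7 kcal/mol is computed as the reaction energy of the methoxycarbonyl member, 16.4 kcal/mol as that of the propanoyl member; the difference comes to 1.3 kcal/mol, and the lower value belongs to the propanoyl member.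

The methoxycarbonyl member's reaction energy in free energy amounts to 2.8 kcal/mol, the propanoyl member's to 1.6 kcal/mol, so that the propanoyl member lies 1.2 kcal/mol lower.

The difference, the propanoyl member's reaction energy less the methoxycarbonyl member's, is itself a reaction energy: that of a formal exchange, the propanoyl member's reaction run forwards and the methoxycarbonyl member's run backwards.

The methoxycarbonyl member's reaction energy shifts by -14.9 kcal/mol between electronic energy and free energy; the propanoyl member's shifts by -14.8 kcal/mol: the difference goes from -1.3 kcal/mol to -1.2 kcal/mol, a change of 0.1 kcal/mol.

Within the class (189 counted pairs from 157 reactions), the median sizes are 14.0 kcal/mol for the shift of a reaction energy and 0.2 kcal/mol for the change of a difference; in eight pairs out of ten the change stays at 0.5 kcal/mol or less; for the 50 pairs that can be ranked in electronic energy, the ranking in free energy is the same in 43, reversed in none and too close to call in 7; this pair was itself counted.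

On a further pair from this class, take the difference in free energy to be its value in electronic energy: within 0.5 kcal/mol of that value eight times out of ten; the lower member stays the lower in 43 of 50 pairs that can be ranked; single reaction energies are shifted at least twice as much, 14.0 kcal/mol against 0.2 kcal/mol in the median; the accuracy of the harmonic treatment is not what these counts test.

Carried over unchanged, this pair's difference would be off by 0.1 kcal/mol, within the 0.5 kcal/mol allowed; in electronic energy as in free energy, the lower reaction energy belongs to the propanoyl member.

How often such an estimate holds was counted on some computed cases of the class; for further cases it may hold less often.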